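A: From `[H]/N=[C:9](\[N:5]=[C:7]=[O:6])[CH:3]=C>>[O+:6]#[C-:7].C=[CH:3][N:5]=[C:9]=N` the forecaster inferred a shift with carbon monoxide expelled in the same event.

B: Read the drawing with me first. What is joined to what?

A: C9 carries the vinyl group through C3, an imine nitrogen with its hydrogen, and N5. N5 is bonded on to C7, and C7 carries O6, so the isocyanate group hangs on C9 through N5. On the product side C3 is bonded to N5 and C7 has left with O6. So C9-C3 breaks, C3-N5 forms and N5-C7 breaks.

B: How would the forecaster have the atoms move?

A: The forecaster pictured C3 migrating from C9 to N5. It reasoned that N5 would release C7 as C3 arrived. C9 should end as the central carbon of a carbodiimide.

B: And what would that cost?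

A: The forecaster argued that a strong carbon-carbon bond would have to be largely broken before the new carbon-nitrogen bond had developed. It thought the lone pair on N5 would be partly tied up in conjugation with the isocyanate group, and that this pair would then do less to push out C7. The forecaster concluded that the migration would be costly on both counts.

B: What shape would the saddle point take?

A: It assumed that C3 would be only partly attached, so the forming C3-N5 should still be long. N5-C7 should be clearly stretched from its cumulene value and should stay partly bonded. The forecaster concluded that the transition state would be central, with the migrating group expected to stand roughly midway between origin and destination.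

B: Then to the calculation. How high is the step?

A: The level is ωB97M-V/def2-TZVP//B3LYP-D3(BJ)/def2-SVP in the gas phase and the energies are given in electronic energy, unless something else is named; a barrier is counted from the minimum at the reactant end of the path. The calculation finds a barrier of 90.5 kcal/mol in electronic energy above the minimum at the reactant end of the path at ωB97M-V/def2-TZVP//B3LYP-D3(BJ)/def2-SVP in the gas phase. The blind forecast of 44.0 kcal/mol for the barrier in electronic energy above the minimum at the reactant end of the path at ωB97M-V/def2-TZVP//B3LYP-D3(BJ)/def2-SVP in the gas phase came out 46.5 kcal/mol too low.

B: And between the two ends of the path?

A: The computed path has a reaction energy in electronic energy between the minima at the two ends of the path at ωB97M-V/def2-TZVP//B3LYP-D3(BJ)/def2-SVP in the gas phase that comes to 21.4 kcal/mol.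

B: Now the geometry. Where does it start?

A: The reactant carries an N5-C7 distance of 1.21 Å at the reactant end of the path and a C9-C3 distance of 1.47 Å.

B: And the new bond at the saddle point?

A: The optimised structure there has a C3-N5 distance of 1.84 Å at the transition state. The forecast of 1.98 Å for C3-N5 came out 0.14 Å too long, which counts as a hit. The other end of the path brings a C3-N5 distance of 1.39 Å at the product end of the path.

B: The bond to C7?

A: Here the transition state shows an N5-C7 distance of 1.88 Å at the transition state. The forecast of 1.70 Å for N5-C7 came out 0.18 Å too short. N5-C7 at the transition state, 1.88 Å, is longer than C3-N5, 1.84 Å. The remaining bond of the three shows a C9-C3 distance of 1.61 Å at the transition state.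

B: What do the electrons say about these bonds?

A: Charges are IAO charges and bond orders are Wiberg bond orders in the IAO basis, at B3LYP-D3(BJ)/def2-SVP. The transition state has C3-N5 with a bond order of 0.41 at the transition state, N5-C7 with a bond order of 0.53 and C9-C3 with a bond order of 0.67. Beside them stand C7-O6 with a bond order of 2.36 and C9-N5 with a bond order of 1.46.

B: And the charges on the atoms involved?

A: The departing carbon shows a charge of 0.52 e on C7 at the reactant end of the path and then a charge of 0.23 e on C7 at the transition state. The nitrogen between the two groups shows a charge of -0.32 e on N5 at the reactant end of the path and then a charge of -0.30 e on N5 at the transition state.

B: How far has each bond come?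

A: N5-C7 stands at 73% of its change in bond order. C3-N5 stands at 37% of its change in bond order. C9-C3 stands at 37% of its change in bond order. The forecast that C9-C3 would be largely broken before C3-N5 had developed does not hold. Along the path the bonds change in one stage, and the path carries a synchronicity of 0.75 at the transition state.

B: So where on the path does the transition state stand?

A: The three forming and breaking bonds have made 49% of their change in bond order on average at the transition state. The blind forecast that the transition state would be central holds: the transition state is central.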